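The forecaster could see the structures, the bonds that change, the level and the medium; it could see no number of the calculation. The step as drawn is `O=[C:6]1[CH:4]=[C:1](Cl)[C@@H:7]1C1CC1>>O=[C:6]=[CH:4]/[C:1](Cl)=[CH:7]/C1CC1`.

The reactant holds a four-membered ring. Its atoms are C6, C4, C1 and C7. C6 carries the carbonyl oxygen, C1 carries the chlorine and C7 carries the cyclopropyl group. C6-C7 breaks, C6-C4 rises to a double bond, C1-C7 rises to a double bond and C4-C1 drops to a single bond. The step drawn here, read from left to right, is an electrocyclic ring opening of a cyclobutenone to a vinylketene.

How high should the barrier be? The forecaster reasoned that opening this ring and forming the cumulated carbonyl should lower the cost of the step. It expected the cyclopropyl group on C7 to nudge the barrier down further. The forecaster argued that this group should help a centre that takes on partial radical or cationic character as the bond breaks. The chlorine on C1 was thought to be roughly neutral in its effect. The forecaster concluded that the barrier should lie somewhat below that of the parent cyclobutenone.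

What should the transition state look like? The forecaster pictured a stretched ring with C6 and C7 separated beyond a normal single bond but still within bonding distance. It reasoned that the orbital reorganization needs the bond stretched to a point between the reactant single bond and the separated product. The forecaster judged the transition state to be central, and it guessed a length for C6-C7 to go with that.

How high is the climb in the calculation? What follows is electronic energy at ωB97M-V/def2-TZVP on geometries from B3LYP-D3(BJ)/def2-SVP in the gas phase wherever nothing else is named, with each barrier counted from the minimum at the reactant end of the path. The calculation finds a barrier in electronic energy above the minimum at the reactant end of the path at ωB97M-V/def2-TZVP//B3LYP-D3(BJ)/def2-SVP in the gas phase that comes to 25.5 kcal/mol. The blind forecast of 24.0 kcal/mol for the barrier in electronic energy above the minimum at the reactant end of the path at ωB97M-V/def2-TZVP//B3LYP-D3(BJ)/def2-SVP in the gas phase lies 1.5 kcal/mol under the calculated value and counts as a hit. The step as a whole has a -1.0 kcal/mol reaction energy in electronic energy between the minima at the two ends of the path at ωB97M-V/def2-TZVP//B3LYP-D3(BJ)/def2-SVP in the gas phase.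

How long is the breaking bond at the saddle point? The structure at the top of the climb has a single imaginary frequency of 513i cm-1. The optimised reactant has C6-C7 measuring 1.58 Å at the reactant end of the path, and the optimised saddle point has C6-C7 measuring 2.10 Å at the transition state. The forecast of 2.12 Å for C6-C7 is 0.02 Å longer than the calculated value and counts as a hit.

What happens to the charges at the two ends of that bond? By bond order is meant the Wiberg bond order in the IAO basis, by charge the IAO charge, at B3LYP-D3(BJ)/def2-SVP. The carbonyl carbon carries a charge of 0.38 e on C6 at the reactant end of the path and then a charge of 0.39 e on C6 at the transition state. The ring carbon with the cyclopropyl group carries a charge of -0.15 e on C7 at the reactant end of the path and then a charge of -0.21 e on C7 at the transition state.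

How far have the bonds come at the saddle point? The breaking bond stands at a C6-C7 bond order of 0.42, and C6-C7 has covered 56% of the way to its product bond order. The other three bonds of the ring stand at a C6-C4 bond order of 1.32, a C1-C7 bond order of 1.28 and a C4-C1 bond order of 1.40. Along the path the bonds change in one stage. On the look of the transition state, the blind forecast that the transition state would be central holds: the transition state is central.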